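What did the forecaster have in front of it? Only the drawn structures, the list of bonds that change, the level and the medium. It saw no number. I start from the same place.

The reactant is `C[c:9]1o[n:5](C)[c:2](=[O:7])[cH:3]1`. It is a five-membered ring. N5 bears a methyl group and is bonded to the carbonyl carbon C2. C9 bears the other methyl group and is bonded to the ring oxygen. The product is `C[C@@:9]1([CH:3]=[C:2]=[O:7])O[N:5]1C`. N5-C2 breaks. N5-C9 forms. So the nitrogen moves from one carbon to the other, a three-membered ring of C9, oxygen and N5 is left, and C3, C2 and O7 hang from C9 as a ketene arm. The reacting atoms N5, C2, C3 and C9 form a ring of four atoms at the transition state.

Now the forecast. The forecaster reasoned that the reactant is a delocalised and comfortable five-membered ring with an amide-like link from N5 to C2. It thought that the product gives all of this up for a weak three-membered ring with two adjacent heteroatoms and a high-energy cumulene. The product should therefore lie well above the reactant. The forecaster concluded that the transition state would look like the product, that is, late. It expected the breaking bond to be stretched well past a resting single bond, and it expected the forming bond to be slightly longer than that. The forecaster argued that the combined losses should make the step very costly, and it guessed a barrier on that reasoning.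

I go to the geometry at the saddle point. The optimised structure has N5-C9 at 1.69 Å at the transition state. For this new bond, the forecast of 2.05 Å for N5-C9 is 0.36 Å longer than the calculated value. Next the bond that opens: the same structure has N5-C2 at 1.65 Å. The forecast of 1.95 Å for N5-C2 is 0.30 Å longer than the calculated value.

How far have the two bonds come? A convention comes in here: the bond orders are of Wiberg's kind, in the IAO basis and the charges are IAO charges, at B3LYP-D3(BJ)/def2-SVP. In the calculation, N5-C9 has made 52% of its change in bond order at the transition state, and N5-C2 has made 38% of its change in bond order. Over both, the two forming and breaking bonds have made 45% of their change in bond order on average. On the place of the saddle point along the path, the blind forecast that the transition state would be late does not hold: the saddle point is central.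

Now the height. I fix the convention for the energies: the level is M06-2X/def2-TZVP//B3LYP-D3(BJ)/def2-SVP in the gas phase and the energies are given in electronic energy, unless something else is named; a barrier is counted from the minimum at the reactant end of the path. The calculation finds a barrier in electronic energy above the minimum at the reactant end of the path at M06-2X/def2-TZVP//B3LYP-D3(BJ)/def2-SVP in the gas phase that comes to 79.9 kcal/mol. Set against that climb, the blind forecast of 55.0 kcal/mol for the barrier in electronic energy above the minimum at the reactant end of the path at M06-2X/def2-TZVP//B3LYP-D3(BJ)/def2-SVP in the gas phase lies 24.9 kcal/mol under the calculated value.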